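Start with what the drawing alone allows. The first partner, `CC[C:7](C)=[N+:3]=[N-:1]`, carries an ethyl and a methyl group on C7, and C7 is joined through N3 to the terminal N1; N3 is drawn with a positive formal charge and N1 with a negative one. The second partner, `NC(=O)[CH:2]=[CH2:8]`, is an alkene whose C2 bears a primary amide group, while C8 is an unsubstituted methylene end. In the product, `CC[C@@:7]1(C)[N:3]=[N:1][CH2:8][C@@H:2]1C(N)=O`, these atoms sit in a ring of five members, C7 having become a carbon with four carbon or nitrogen neighbours and C2 still holding the amide.

What must happen to get there? C7-C2 forms and N1-C8 forms. C7-N3 drops to a single bond, and C2-C8 drops to a single bond. The reacting atoms make up a ring of five at the transition state, with the amide carbonyl group s-trans to the C2-C8 double bond.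

The drawing leaves several things open. Where do the two pairs of atoms stand at the start of the stretch in which the bonds change, and what does the energy amount to there? How high is the top? Where on the path does it lie? Do the two new bonds change together or one after the other?

Numbers mean nothing until their conventions are fixed. For the energies, barriers are counted from the complex of the two partners; unless something else is named they are given in electronic energy, in the gas phase, at B3LYP-D3(BJ)/def2-SVP. For the bonding, bond orders are Wiberg bond orders in the IAO basis and charges are IAO charges.

Now to the reactant end, where the things to look at are the two gaps, from C7 to C2 and from N1 to C8. The computed path starts as follows: 1% into the stretch of the path in which the bonds change, the electronic energy at B3LYP-D3(BJ)/def2-SVP in the gas phase stands at 3.2 kcal/mol above the complex of the two partners; C7-C2 is 2.75 Å long (bond order 0.06), N1-C8 is 2.62 Å long (0.08).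

How high is the climb? The calculation finds a barrier of 11.5 kcal/mol in electronic energy above the complex of the two partners at B3LYP-D3(BJ)/def2-SVP in the gas phase. A sceptic asks what a second functional with another basis makes of the same geometry, and the single-point energy yields a barrier of 12.5 kcal/mol in electronic energy above the complex of the two partners at ωB97M-V/def2-TZVP//B3LYP-D3(BJ)/def2-SVP in the gas phase.

Where is that top located? On the computed path, the transition state comes at 44% of the stretch of the path in which the bonds change.

Next, look just beyond the top, again at the same two gaps and their bond orders. There, 51% into the stretch of the path in which the bonds change, the electronic energy at B3LYP-D3(BJ)/def2-SVP in the gas phase stands at 11.0 kcal/mol above the complex of the two partners; C7-C2 is 2.22 Å long (bond order 0.40), N1-C8 is 2.09 Å long (0.45).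

That leaves the matter of sequence between the two new bonds. As the bond orders are followed from one end to the other, along the path N1-C8 and C7-C2 change together.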